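Which bonds have to be made and broken in `C[N+:1](=[CH2:9])[C-:5](C#N)[C:6](C)=[O:4]>>C[N:1]1[CH2:9][O:4][C:6](C)=[C:5]1C#N`? C9-O4 forms, and no pair of bonded atoms comes apart. N1-C9 drops to a single bond, C6-O4 drops to a single bond, and C5-C6 rises to a double bond.

Where do these atoms stand in the reactant? N1 carries a methyl group, a double bond to the methylene end C9, and a single bond to C5. C5 carries the cyano group and an acetyl group, whose carbonyl carbon is C6 and whose carbonyl oxygen is O4.

What ring does the new bond close? Follow the chain from O4 through C6, C5 and N1 to C9: its two ends are the atoms that become bonded. The drawn product holds a five-membered ring of N1, C9, O4, C6 and C5. The methyl group stays on N1, the cyano group stays on C5, and the acetyl methyl group stays on C6.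

What becomes of the neighbours at each carbon? C9 begins with two hydrogens and its double bond to N1, and ends with two hydrogens and single bonds to N1 and O4. C6 begins with a methyl group, a single bond to C5 and a double bond to O4. It ends with the same methyl group, a single bond to O4 and a double bond to C5.

What becomes of the formal charges? The reactant is drawn with a plus on N1 and a minus on C5, and the product is drawn with no formal charge. The electron pair drawn on C5 goes into the new double bond to C6. One pair of the carbonyl double bond passes to O4 and on into the bond to C9. One pair of the double bond between N1 and C9 stays on N1 as a lone pair. In the product, the ring double bond has N1 on its C5 end and O4 on its C6 end, and C9 stands between N1 and O4 as a methylene group.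

No structure was relaxed in a solvent: each number there rests on single points at the gas-phase geometries and is set against the gas phase; energies are electronic, at B3LYP-D3(BJ)/def2-SVP, the barrier counted from the minimum at the reactant end of the path; 0.5 kcal/mol or less counts as about the same. The step from this reactant to this product has a barrier of 9.6 kcal/mol in the gas phase.

With the conductor-like model, acetonitrile raises the barrier by 0.5 kcal/mol; toluene raises it by 0.2 kcal/mol: both count as about the same as in the gas phase. With SMD, acetonitrile leaves the barrier unchanged to the tenth of a kcal/mol; toluene lowers it by 0.2 kcal/mol: both count as about the same as in the gas phase. The conductor-like model and SMD lie within 0.5 kcal/mol of each other in the barrier, for each solvent.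

Charges are IAO charges. The labelled atoms are the nitrogen N1, the methylene carbon C9, the carbon C5 drawn with the minus, the carbonyl carbon C6 and the carbonyl oxygen O4; at them C9-O4 forms, C5-C6 rises to a double bond, and N1-C9 and C6-O4 each drop to a single bond. The labelled atoms bear 0.23 e less charge, whatever its sign, at the transition state than at the reactant end of the path. Take 100 steps computed alike whose labelled atoms bear over 0.10 e less charge, signs aside, at the transition state: acetonitrile in the conductor-like model lowers the barrier in 31 of them, leaves it about the same in 35 and raises it in 34; this step is among the 35 with about the same barrier; in SMD acetonitrile leaves this step's barrier about the same.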